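Six atoms make up the ring of reacting atoms at the saddle point of the step `C1CC12[CH:9]=[CH:2][CH:4]=[CH:3]2.CCOC[CH:8]=[O:7]>>CCOC[C@@H:8]1[C@@H:9]2C3(CC3)[C@@H:3]([CH:4]=[CH:2]2)[O:7]1`: C9, C2, C4 and C3 come from `[CH:2]1=[CH:9]C2([CH:3]=[CH:4]1)CC2`, and O7 and C8 come from `CCOC[CH:8]=[O:7]`. As drawn, from left to right, this step is a hetero-Diels-Alder reaction of a diene with a heterodienophile. C9 and C3 are the two ends of the diene, and each is bonded to the spiro carbon shared with the three-membered ring. C8 carries the ethoxymethyl group, and O7 is its carbonyl oxygen. Two bonds form, C9-C8 and C3-O7. C9-C2, C4-C3 and C8-O7 each drop to a single bond, and C2-C4 rises to a double bond. The drawn product, `CCOC[C@H:8]1[O:7][C@@H:3]2[CH:4]=[CH:2][C@H:9]1C21CC1`, retains the three-membered ring, whose spiro carbon now bridges C9 and C3. The transition state is exo.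

The saddle point and the minima on both sides were optimised at B3LYP-D3(BJ)/def2-SVP, and every other level named here is a single point on those geometries. What barrier and what reaction energy belong to the level of the geometries, and how far do these numbers differ at the other levels? The level is B3LYP-D3(BJ)/def2-SVP in the gas phase, the energies are given in electronic energy and a barrier is counted from the separated molecules, unless something else is named. The computed step has a barrier of 18.5 kcal/mol at B3LYP-D3(BJ)/def2-SVP in the gas phase, in electronic energy, above the separated molecules. Between its two sides the calculation places a reaction energy of -6.7 kcal/mol at B3LYP-D3(BJ)/def2-SVP in the gas phase, in electronic energy, between the separate, relaxed molecules of the two sides.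

Exchanging only the basis set comes next, and this single point carries a barrier of 17.9 kcal/mol at B3LYP-D3(BJ)/6-31G(d)//B3LYP-D3(BJ)/def2-SVP in the gas phase, in electronic energy, above the separated molecules. Its companion value is a reaction energy of -6.8 kcal/mol at B3LYP-D3(BJ)/6-31G(d)//B3LYP-D3(BJ)/def2-SVP in the gas phase, in electronic energy, between the separate, relaxed molecules of the two sides. Set against the level of the geometries, from B3LYP-D3(BJ)/def2-SVP to B3LYP-D3(BJ)/6-31G(d)//B3LYP-D3(BJ)/def2-SVP the barrier, counted from the separated molecules, moves by 0.6 kcal/mol: the two values count as about the same; both barriers are in electronic energy in the gas phase.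

Two further single points leave out the dispersion term. With the basis set of the geometry's level, the step has a barrier of 27.6 kcal/mol at B3LYP/def2-SVP//B3LYP-D3(BJ)/def2-SVP in the gas phase, in electronic energy, above the separated molecules. The two sides are then separated by a reaction energy of 1.7 kcal/mol at B3LYP/def2-SVP//B3LYP-D3(BJ)/def2-SVP in the gas phase, in electronic energy, between the separate, relaxed molecules of the two sides. For this pair, from B3LYP-D3(BJ)/def2-SVP to B3LYP/def2-SVP//B3LYP-D3(BJ)/def2-SVP the barrier, counted from the separated molecules, rises by 9.1 kcal/mol; both barriers are in electronic energy in the gas phase. With the other basis set, the calculation assigns a barrier of 27.0 kcal/mol at B3LYP/6-31G(d)//B3LYP-D3(BJ)/def2-SVP in the gas phase, in electronic energy, above the separated molecules. Beside it stands a reaction energy of 1.5 kcal/mol at B3LYP/6-31G(d)//B3LYP-D3(BJ)/def2-SVP in the gas phase, in electronic energy, between the separate, relaxed molecules of the two sides. For this pair, from B3LYP-D3(BJ)/def2-SVP to B3LYP/6-31G(d)//B3LYP-D3(BJ)/def2-SVP the barrier, counted from the separated molecules, rises by 8.5 kcal/mol; both barriers are in electronic energy in the gas phase.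

The last single point uses another functional and another basis set. Here the step has a barrier of 19.7 kcal/mol at PBE0-D3(BJ)/def2-TZVP//B3LYP-D3(BJ)/def2-SVP in the gas phase, in electronic energy, above the separated molecules. Its two sides are separated by a reaction energy of -9.3 kcal/mol at PBE0-D3(BJ)/def2-TZVP//B3LYP-D3(BJ)/def2-SVP in the gas phase, in electronic energy, between the separate, relaxed molecules of the two sides. Against the level of the geometries, from B3LYP-D3(BJ)/def2-SVP to PBE0-D3(BJ)/def2-TZVP//B3LYP-D3(BJ)/def2-SVP the barrier, counted from the separated molecules, rises by 1.2 kcal/mol; both barriers are in electronic energy in the gas phase.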